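Question: for the ring closure `[CH:3]#[N+:8][CH2-:7].CO/[CH:6]=[CH:5]/[N+](=O)[O-]>>CO[C@@H:6]1[CH:3]=[N:8][CH2:7][C@H:5]1[N+](=O)[O-]`, how high is the barrier, how long are the two forming bonds at the saddle point, and where on the path does the saddle point lie?

On seeing the structures, the forecaster thought of a cycloaddition in which a three-atom dipole adds across the carbon-carbon double bond of the alkene. The forecaster pictured C7 as the nucleophilic end of the dipole and C3 as its electrophilic end, which is probably mistaken, as the nucleophilic end of a simple nitrile ylide is usually the nitrile carbon, here C3. In the forecaster's view the methoxy group should push electrons into the double bond and the nitro group should pull them out. The forecaster concluded that C6 would be the electrophilic carbon of the alkene and that C5 would be the nucleophilic one. To the forecaster, the pairing of C3 with C6 and of C7 with C5 would then be the mismatched orientation. The forecaster reasoned that this supposed mismatch should push the barrier up, while it thought that the high energy of the dipole should keep the barrier moderate. For the two bonds, the forecaster argued that attack of C3 on C6 would build negative charge on C5, where the nitro group could take it up. It reasoned that attack of C7 on C5 would put charge on the carbon that bears the methoxy group, which it judged unfavourable. The forecaster inferred that C3-C6 should be the more advanced bond at the saddle point and that C7-C5 should still be the longer one. Since the forecaster assumed an exothermic step with a moderate barrier, it expected a saddle point on the reactant side of the path.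

Now the structures as drawn, and then the calculation. As for the names, partner A is `[CH:3]#[N+:8][CH2-:7]`, which bears C3, C7 and N8, and partner B is `CO/[CH:6]=[CH:5]/[N+](=O)[O-]`, which bears C5 and C6. In the product, C3, N8, C7, C5 and C6 make up a five-membered ring, so C3-C6 forms and C7-C5 forms.

The geometry of the saddle point comes next. The optimised structure has C3-C6 measuring 2.14 Å at the transition state. On this distance, the forecast of 2.15 Å for C3-C6 came out 0.01 Å too long, which counts as a hit. The other contact is found with C7-C5 measuring 2.70 Å. The forecast of 2.55 Å for C7-C5 came out 0.15 Å too short, which counts as a hit. The vibration that carries the system over the saddle point appears as a single imaginary frequency of 363i cm-1, and of the stretching of the two forming bonds in the imaginary mode, C3-C6 makes up 71%.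

How far have the bonds come? A convention is needed here: bond orders are Wiberg bond orders in the IAO basis and charges are IAO charges, at B3LYP-D3(BJ)/def2-SVP. At the saddle point C3-C6 stands at 36% of its change in bond order at the transition state, while C7-C5 stands at 16% of its change in bond order. For the pair, on average the two forming bonds stand at 26% of their change in bond order. Regarding the place of the saddle point on the path, the blind forecast that the transition state would be early holds: the transition state is early. Charge has moved between the molecules as well: partner A has given up 0.23 e of charge at the transition state.

The energies remain. Throughout, energies are given in electronic energy with zero-point energy at ωB97M-V/def2-TZVP//B3LYP-D3(BJ)/def2-SVP in the gas phase, unless something else is named, and a barrier is counted from the complex of the two partners. Splitting the climb into parts, the 9.3 kcal/mol of electronic energy to distort partner A, the 9.1 kcal/mol of electronic energy to distort partner B and the electronic interaction energy of -16.9 kcal/mol between them add up to the barrier of 1.5 kcal/mol in electronic energy above the separated molecules at B3LYP-D3(BJ)/def2-SVP in the gas phase. The two minima are linked by a -59.5 kcal/mol reaction energy in electronic energy with zero-point energy between the minima at the two ends of the path at ωB97M-V/def2-TZVP//B3LYP-D3(BJ)/def2-SVP in the gas phase. For the height that the question asks about, the calculation finds a barrier in electronic energy with zero-point energy above the complex of the two partners at ωB97M-V/def2-TZVP//B3LYP-D3(BJ)/def2-SVP in the gas phase that comes to 9.5 kcal/mol. Set against that value, the blind forecast of 12.0 kcal/mol for the barrier in electronic energy with zero-point energy above the complex of the two partners at ωB97M-V/def2-TZVP//B3LYP-D3(BJ)/def2-SVP in the gas phase came out 2.5 kcal/mol too high.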